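Let us work through this case together. Begin with what the forecaster could see, and what not: it had the structures, the list of bonds that change, the level and the medium, and it had no number from the calculation. You start from the same place, so here is the reaction as drawn: `[H]/N=[CH:7]\[N:8](C)[C:4](=O)[C:1](=O)O>>C[N:8]=[C:4]=O.[H]/N=[CH:7]\[C:1](=O)O`.

Read the left side atom by atom. C7 carries a double bond to the imine nitrogen and a single bond to N8. N8 bears a methyl group and is bonded to the carbonyl carbon C4. C4 is joined to C1, the carbon of the carboxylic acid. Now look at the right side. What has to happen? C1-C7 forms, C4-C1 breaks, N8-C7 breaks, and N8-C4 rises to a double bond. One bond forms and two break, and you are left with an isocyanate and an acid that has the imine carbon on C1. The reacting atoms C7, N8, C4 and C1 make up a ring of four atoms at the transition state.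

What would you make of that ring? The forecaster pictured a rough square of these four atoms. The forecaster reasoned that orbitals forced into such a rectangle should overlap badly. It thought the imine on C7 and the acid on C1 should ease the climb. It also thought the stable isocyanate should give a pull toward the products. The forecaster concluded that the awkward ring should outweigh these aids. From that it guessed a figure for the barrier.

And where should the transition state sit on the path? The forecaster reasoned that three bonds change in one motion and that the isocyanate should pay only once the ring has developed. It concluded that the transition state should be central. It also guessed a length at that point for the forming C1-C7 and for the breaking C4-C1.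

Now we turn to the calculation. Throughout, energies are given in electronic energy at ωB97M-V/def2-TZVP//B3LYP-D3(BJ)/def2-SVP in the gas phase, unless something else is named, and a barrier is counted from the minimum at the reactant end of the path. How high is the climb? The calculation gives an 82.8 kcal/mol barrier in electronic energy above the minimum at the reactant end of the path at ωB97M-V/def2-TZVP//B3LYP-D3(BJ)/def2-SVP in the gas phase. The blind forecast of 55.0 kcal/mol for the barrier in electronic energy above the minimum at the reactant end of the path at ωB97M-V/def2-TZVP//B3LYP-D3(BJ)/def2-SVP in the gas phase was 27.8 kcal/mol too low. The step as a whole comes with a reaction energy of 6.7 kcal/mol in electronic energy between the minima at the two ends of the path at ωB97M-V/def2-TZVP//B3LYP-D3(BJ)/def2-SVP in the gas phase.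

What about the geometry of the ring? Begin with the new bond, which in its finished form stands as C1-C7 at 1.51 Å at the product end of the path. The optimised saddle point has C1-C7 at 1.75 Å at the transition state. The forecast of 2.05 Å for C1-C7 was 0.30 Å too long.

Next comes the carbon-carbon bond that breaks. The path opens with C4-C1 at 1.53 Å at the reactant end of the path, and the saddle point has C4-C1 at 2.24 Å at the transition state. On this bond, the forecast of 1.95 Å for C4-C1 was 0.29 Å too short. The other bond that breaks opens with N8-C7 at 1.41 Å at the reactant end of the path, and the saddle point has N8-C7 at 1.61 Å at the transition state.

How far has each bond come? Before you answer, one definition: by bond order is meant the Wiberg bond order in the IAO basis, by charge the IAO charge, at B3LYP-D3(BJ)/def2-SVP. In the ring you find C1-C7 with a bond order of 0.62 at the transition state, C4-C1 with a bond order of 0.16 and N8-C7 with a bond order of 0.67. Beside them stands N8-C4 with a bond order of 1.52.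

Look at the charges on the two carbons that part company. The path opens with C1 with a charge of 0.48 e at the reactant end of the path and C4 with a charge of 0.38 e. The saddle point then has C1 with a charge of 0.37 e at the transition state and C4 with a charge of 0.51 e.

Now put the bond orders on a scale from start to finish. C1-C7 stands at 64% of its change in bond order. C4-C1 stands at 81% of its change in bond order. N8-C7 stands at 36% of its change in bond order. The three forming and breaking bonds have made 61% of their change in bond order on average. As for the sequence, along the path C4-C1 changes before N8-C7. The step has a synchronicity of 0.80 at the transition state, and the path has a single stage. And the place of the transition state on that path? The blind forecast that the transition state would be central does not hold: this is a late transition state.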